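`F/[CH:6]=[CH:9]/[CH:8]=[CH2:3].COC(=O)[C:7](Br)=[CH2:4]`

Let us start with the ring of six reacting atoms at the saddle point, and walk round it on the board: C3, C8, C9, C6, C4, C7, and back to C3. Four of these atoms belong to the diene `F/[CH:6]=[CH:9]/[CH:8]=[CH2:3]`, which carries its fluorine on C6 and has a plain methylene end at C3. The other two belong to the alkene `COC(=O)[C:7](Br)=[CH2:4]`, where C7 bears both the bromine and the ester group and C4 is a methylene end.

What has to happen is read straight off the drawings. C3-C7 forms and C6-C4 forms. C3-C8, C9-C6 and C7-C4 each drop to a single bond, while C8-C9 rises to a double bond. What we get is the cyclohexene `COC(=O)[C@@:7]1(Br)[CH2:3][CH:8]=[CH:9][C@@H:6](F)[CH2:4]1`, with two new stereocentres, at C7 and at C6. The saddle point that we have located is the endo one, with the diene s-cis, and its geometry, like those of the minima on both sides, was optimised at B3LYP-D3(BJ)/def2-SVP in the gas phase. The other levels are single points on those same structures.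

Now the questions for the board. How high is the barrier at the geometry's own level? What do the other two levels make of the same saddle point? And how many kilocalories lie between one answer and another?

One convention for the whole board: unless something else is named, an energy here is an electronic energy at B3LYP-D3(BJ)/def2-SVP in the gas phase, and a barrier is counted from the separated molecules.

For the barriers we take the levels by name, one basis set after the other and then the other functional: keeping the structures of the saddle point and of the minima on both sides as B3LYP-D3(BJ)/def2-SVP gave them, the barrier in electronic energy above the separated molecules in the gas phase is 10.0 kcal/mol at B3LYP-D3(BJ)/def2-SVP, 14.3 kcal/mol at B3LYP-D3(BJ)/def2-TZVP and 17.0 kcal/mol at ωB97M-V/def2-TZVP.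

The reaction energies get their own corner. At the geometry's own level we have a reaction energy of -48.5 kcal/mol in electronic energy between the separate, relaxed molecules of the two sides at B3LYP-D3(BJ)/def2-SVP in the gas phase. Next to it we write a reaction energy of -41.6 kcal/mol in electronic energy between the separate, relaxed molecules of the two sides at B3LYP-D3(BJ)/def2-TZVP//B3LYP-D3(BJ)/def2-SVP in the gas phase. The third entry is a reaction energy of -50.1 kcal/mol in electronic energy between the separate, relaxed molecules of the two sides at ωB97M-V/def2-TZVP//B3LYP-D3(BJ)/def2-SVP in the gas phase.

Then the shifts in the barrier, in the same order. Set against B3LYP-D3(BJ)/def2-SVP, B3LYP-D3(BJ)/def2-TZVP//B3LYP-D3(BJ)/def2-SVP raises the barrier, counted from the separated molecules, by 4.3 kcal/mol, both in electronic energy in the gas phase. Set against B3LYP-D3(BJ)/def2-SVP, ωB97M-V/def2-TZVP//B3LYP-D3(BJ)/def2-SVP raises the barrier, counted from the separated molecules, by 7.0 kcal/mol, both in electronic energy in the gas phase.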